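The groups at the reacting atoms can be read straight from the drawn reaction, `CC(=O)[C:2]#[N+:5][S-:7].O=S(=O)(c1ccc(Cl)cc1)[C:8]#[N:1]>>CC(=O)[c:2]1[n:5][s:7][c:8](S(=O)(=O)c2ccc(Cl)cc2)[n:1]1`. In the first molecule, `CC(=O)[C:2]#[N+:5][S-:7]`, C2 carries an acetyl group: the carbonyl carbon of that group is bonded directly to C2, and it bears a methyl group and a doubly bonded oxygen. C2 is joined by a triple bond to N5, which bears a formal positive charge, and N5 is bonded to S7, which bears a formal negative charge and has no other substituent. The three atoms C2, N5 and S7 thus make an unbranched chain with the acetyl group at its carbon end. In the second molecule, `[N:1]#[C:8]S(=O)(=O)c1ccc(Cl)cc1`, C8 carries a sulfonyl group, bonded through its sulfur. That sulfur bears two oxygens and a benzene ring, and the ring has a chlorine para to the sulfonyl group. C8 is joined by a triple bond to N1, which has no other substituent. None of the atoms C2, S7, C8 and N1 bears a hydrogen. The acetyl group and the sulfonyl group therefore stand on the two reacting carbons, and the two unsubstituted ends are S7 and N1.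

The step drawn here, read from left to right, is a 1,3-dipolar cycloaddition of a nitrile sulfide to a nitrile.

Two bonds form, C2-N1 and S7-C8. Each joins one end of the three-atom chain to one atom of the cyano group: the carbon C2 bonds to the nitrogen N1, and the sulfur S7 bonds to the carbon C8. The product, `CC(=O)[c:2]1[n:5][s:7][c:8](S(=O)(=O)c2ccc(Cl)cc2)[n:1]1`, contains one new five-membered ring, made of two carbons, two nitrogens and one sulfur. Going round that ring, the atoms run C2, N5, S7, C8, N1 and back to C2. C2-N5 and N1-C8, both triple bonds on the left of the reaction, stand as ring bonds on the right, and each pair of atoms stays bonded. The product is drawn with no formal charges and holds every atom of both molecules. The acetyl group stays on C2 and the sulfonyl group stays on C8, so these two substituents now flank N1 in the ring.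

Energies are electronic, at B3LYP-D3(BJ)/def2-SVP in the gas phase, counted from the complex of the two partners; how far a bond has come means the share made of its change in Wiberg bond order between the path's two ends. The step has a barrier of 4.0 kcal/mol and a reaction energy of -52.6 kcal/mol. The saddle point in numbers: C2-N1 2.32 Å (bond order 0.18) and S7-C8 2.46 Å (bond order 0.29). The 55 steps of its class, computed alike, have a median of 20% for how far the two forming bonds have come at the saddle point, and eight of ten lie between 17% and 22%; here it is 18% on the mean: this step lies at the lower edge of that span, within a point of its end. Up to a reaction energy of -51.7 kcal/mol, their median, these steps make up the more downhill half, with saddle points at a median of 18%; the other half at 21%: in this class the bonds have come less far at the saddle points of the more downhill steps; this step is of the more downhill half. Three classes, computed alike and ordered by their median reaction energies, each with that median and, behind it, the median of how far the bonds have come at its saddle points: this step's class, 55 steps: -51.7 kcal/mol, 20%; a [2+2] cycloaddition of a ketene with a carbonyl compound to a beta-lactone, 376 steps: -30.4 kcal/mol, 34%; a cheletropic loss of carbon monoxide from a cyclic ketone to a diene, 386 steps: +28.9 kcal/mol, 58%. A next step of this step's class has 3 points to allow for around the class's median: eight of ten or more of its steps keep within that; less far the more downhill that next step is. For steps of this kind the more reliable ωB97M-V/def2-TZVP puts the reaction energy about 8 kcal/mol lower than B3LYP-D3(BJ)/def2-SVP does, which would make it about -61 kcal/mol for this step. At ωB97M-V/def2-TZVP the median reaction energy for this step's class would be about -60 kcal/mol in place of -51.7 kcal/mol.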